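`CCC[C:8]1=[C:4](C(F)(F)F)[C@H:3]2CC[C@@H:9]1[C:2]2=[O:6]>>CCC[C:8]1=[CH:9]CC[CH:3]=[C:4]1C(F)(F)F.[C-:2]#[O+:6]`

`N#CC[C:8]1=[C:4](C(F)(F)F)[C@@H:3]2CC[C@H:9]1[C:2]2=[O:6]>>N#CC[C:8]1=[CH:9]CC[CH:3]=[C:4]1C(F)(F)F.[C-:2]#[O+:6]`

The two reactions drawn here belong to one class: read from left to right, each is a cheletropic loss of carbon monoxide from a cyclic ketone to a diene.

The two structures differ at a single position: the group on C8 is a propyl chain in the propyl member and a cyanomethyl group, a methylene carbon bearing a cyano group, in the cyanomethyl member. The rest of the drawing is common to both. Each reactant is a bicyclic ketone. A six-membered carbocycle runs through C3, C4, C8, C9 and two methylene carbons. C3 and C9 are its bridgehead atoms, and the carbonyl carbon C2, double-bonded to O6, spans them as a one-carbon bridge. C4 and C8 are joined by the double bond of the ring, and C4 carries a trifluoromethyl group.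

In both reactions two bonds break, C3-C2 and C9-C2, and no bond forms between atoms that were previously unbonded. Within the ring, C3-C4 and C8-C9 each rise to a double bond and C4-C8 drops to a single bond, while C2-O6 rises to a triple bond. The varied group stands on C8, an atom of the double bond of the reactant. C8 holds neither of the breaking bonds, and it is directly bonded to C9, one of the two atoms that lose C2. The products of each reaction are carbon monoxide, made up of C2 and O6, and a six-membered ring diene with the varied group on C8 and the trifluoromethyl group on C4.

For either member a barrier is the height above the reactant at its lowest located minimum; a gap is called only where it is larger than 1.0 kcal/mol; the barriers are given in electronic energy, all of them at B3LYP-D3(BJ)/def2-SVP; the energies in both media rest on the geometries optimised in the gas phase.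

For the propyl member the barrier in the gas phase is 35.7 kcal/mol, for the cyanomethyl member it is 34.1 kcal/mol; the gap is 1.6 kcal/mol, and the lower barrier is the cyanomethyl member's.

In a conductor-like polarizable continuum model of acetonitrile, the propyl member has a barrier of 37.5 kcal/mol and the cyanomethyl member one of 36.1 kcal/mol; between the two lies a gap of 1.4 kcal/mol, the cyanomethyl member being the lower.

The barriers move by +1.8 kcal/mol for the propyl member and by +2.0 kcal/mol for the cyanomethyl member between the gas phase and the conductor-like model of acetonitrile; the gap, the cyanomethyl member's barrier less the propyl member's, goes from -1.6 kcal/mol to -1.4 kcal/mol: a move of 0.2 kcal/mol.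

Taking the counted pairs of the class together, 320 pairs of 264 reactions, a gap moves by 0.3 kcal/mol in the median where a barrier moves by 2.0 kcal/mol (sizes alone), and by 0.6 kcal/mol or less in eight pairs of ten; of the 131 pairs whose gap is called in the gas phase, the order in the conductor-like model of acetonitrile is the same in 116, the reverse in none and too close to call in 15; the count takes in this pair too.

Should a further pair of this class come up, the gap in the gas phase carries over to the conductor-like model of acetonitrile as it is, within 0.6 kcal/mol in eight cases of ten; the barriers themselves move at least twice as far: 2.0 kcal/mol in the median against 0.3 kcal/mol; how true the continuum model is lies outside these numbers.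

For this pair the gap's move is 0.2 kcal/mol: within the 0.6 kcal/mol that covers eight cases of ten; the order of the two holds, with the cyanomethyl member the lower in the gas phase as in the conductor-like model of acetonitrile.

How often such an estimate holds was counted on some computed cases of the class; for further cases it may hold less often.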